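`Cc1cccc[c:3]1[O:5]/[C:9](C)=[N:7]/C`

Start with the bonds that have to be made and broken in this reaction, C3-N7 to form and C3-O5 to break: `Cc1cccc[c:3]1[O:5]/[C:9](C)=[N:7]/C>>Cc1cccc[c:3]1[N:7](C)[C:9](C)=[O:5]`. The step drawn here, read from left to right, is a Chapman rearrangement. What are you looking at on the left? The reactant is an aryl imidate, `C/[N:7]=[C:9](\C)[O:5][c:3]1ccccc1C`. Its benzene ring has six carbons, and one of them bears the oxygen of the imidate. That carbon is C3. What sits beside it? One ring neighbour carries a methyl group and the other carries a hydrogen. Now follow the chain away from the ring. O5 is bonded to C3 and to C9, and you can see that it links the ring to the imidate carbon. C9 bears a methyl group and stands in a double bond to N7. And what does N7 bear? It has a methyl group of its own, and C9 is its one other partner. No atom in the molecule carries a formal charge, and you will find the same set of atoms on both sides of the arrow. So what changes? C3-O5 breaks and C3-N7 forms in the same step, and the ring passes from O5 to N7. Between the two heteroatoms, O5-C9 rises to a double bond and C9-N7 drops to a single bond. The methyl groups stay on the atoms that bore them. What do you have on the right? The product, `C[C:9](=[O:5])[N:7](C)[c:3]1ccccc1C`, is a tertiary amide: N7 now bears the ring, and C9 now bears a carbonyl oxygen, O5.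

The geometries come from B3LYP-D3(BJ)/def2-SVP; the barriers, electronic energies in the gas phase, count from the reactant at its lowest located minimum. This step's barrier is 41.7 kcal/mol at B3LYP/def2-SVP and 41.5 kcal/mol at B3LYP-D3(BJ)/def2-SVP: it moves by -0.2 kcal/mol. Eight of ten of the 117 steps of its class computed alike show a move between -1.6 kcal/mol and +0.2 kcal/mol, with a median of -0.3 kcal/mol: this step lies inside that span. A small median move, -0.3 kcal/mol: what counts on a next step of this class computed alike is the allowance, 1.3 kcal/mol around the barrier at B3LYP/def2-SVP with the median added: it held in eight of ten or more of these steps. This step's own sum, 41.4 kcal/mol, misses its barrier at B3LYP-D3(BJ)/def2-SVP by 0.1 kcal/mol: within the allowance; without the median added the miss is 0.2 kcal/mol; this step is one of the 117 steps counted.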